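The forecaster had before it only the drawn structures, the bonds that change, the chair shape of the path and the level and medium at which an answer was wanted; it had no energy, no length and no bond order from the calculation. The reactant is `[CH2:13]=[CH:10][CH2:12][O:9][c:4]1[cH:3][cH:5][c:11](CC)[cH:8][cH:7]1`, an allyl ether of a benzene ring that carries an ethyl group on C11, opposite the oxygen-bearing C4. The product is `[CH2:12]=[CH:10][CH2:13][C@H:3]1[CH:5]=[C:11](CC)[CH:8]=[CH:7][C:4]1=[O:9]`, a cyclohexadienone in which the allyl group stands on C3, the ring carbon next to C4. With labels the step reads `CC[c:11]1[cH:5][cH:3][c:4]([O:9][CH2:12][CH:10]=[CH2:13])[cH:7][cH:8]1>>CC[C:11]1=[CH:5][C@H:3]([CH2:13][CH:10]=[CH2:12])[C:4](=[O:9])[CH:7]=[CH:8]1`. Read off these drawings, C3-C13 forms and O9-C12 breaks. In the drawn allyl fragment the double bond changes its place: C10-C13 drops to a single bond and C12-C10 rises to a double bond. C4-O9 rises to a double bond, and the carbonyl group of the product results. C3 becomes a saturated carbon that carries one hydrogen and the allyl group.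

The forecaster reasoned that the shuffling of bonds is by itself of an accessible kind, that of an allyl vinyl ether. It argued that the vinyl partner here belongs to a benzene ring, so that the stabilisation of that ring would have to be given up on the way to the dienone. From this the forecaster inferred that the step should cost energy overall and that the barrier should stand above that of a plain aliphatic case. The ethyl group on C11 was thought to matter hardly at all, since the forecaster judged that it is none of the reacting atoms and that its weak donation would scarcely reach C3. As to geometry, the forecaster expected the carbon-oxygen bond to be clearly stretched at the saddle point, while the new carbon-carbon bond should still be long. For the position on the path, the forecaster concluded that the transition state would be central.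

The optimised saddle point has the chair shape and shows a single imaginary frequency of 378i cm-1. Within this mode, of the stretching of the two forming and breaking bonds in the imaginary mode, C3-C13 makes up 50%. The new carbon-carbon contact comes next: the structure has C3-C13 measuring 2.21 Å at the transition state, against C3-C13 measuring 1.56 Å at the product end of the path. On this distance, the blind forecast of 2.22 Å for C3-C13 at the transition state came out 0.01 Å too long, which counts as a hit. The ether bond starts as O9-C12 measuring 1.42 Å at the reactant end of the path, and the saddle point has O9-C12 measuring 2.13 Å at the transition state. The forecast of 1.95 Å for O9-C12 came out 0.18 Å too short.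

Lengths alone do not tell how far each bond has changed, and bond orders are the next thing to ask for. A convention is needed here: by bond order is meant the Wiberg bond order in the IAO basis, by charge the IAO charge, at B3LYP-D3(BJ)/def2-SVP. In the calculation the saddle point has C3-C13 with a bond order of 0.37 at the transition state and O9-C12 with a bond order of 0.29. Turned into progress, C3-C13 has made 39% of its change in bond order, and O9-C12 has made 70% of its change in bond order. The allyl fragment has C12-C10 with a bond order of 1.52 and C10-C13 with a bond order of 1.42, and the carbonyl group to be appears as C4-O9 with a bond order of 1.45. The oxygen carries -0.33 e on O9 at the reactant end of the path and -0.45 e on O9 at the transition state. For the pair of bonds as a whole, on average the two forming and breaking bonds stand at 54% of their change in bond order. Regarding the place of the saddle point on the path, the blind forecast that the transition state would be central holds: the saddle point is central.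

What remains is the height of the barrier. For the energies, the level is ωB97M-V/def2-TZVP//B3LYP-D3(BJ)/def2-SVP in the gas phase and the energies are given in electronic energy, unless something else is named; a barrier is counted from the minimum at the reactant end of the path. The two ends of the path are separated by a reaction energy in electronic energy between the minima at the two ends of the path at ωB97M-V/def2-TZVP//B3LYP-D3(BJ)/def2-SVP in the gas phase that comes to 9.7 kcal/mol. Several functionals were applied to the same geometries: on the geometries optimised at B3LYP-D3(BJ)/def2-SVP, the saddle point's and those of the minima on both sides, the barrier in electronic energy above the minimum at the reactant end of the path in the gas phase comes to 33.7 kcal/mol at B3LYP-D3(BJ)/def2-SVP, 31.6 kcal/mol at B3LYP-D3(BJ)/def2-TZVP, 36.8 kcal/mol at PBE0-D3(BJ)/def2-SVP, 38.1 kcal/mol at ωB97X-D/6-311+G(d,p) and 39.5 kcal/mol at ωB97M-V/def2-TZVP. For the height of the climb, the blind forecast of 34.0 kcal/mol for the barrier in electronic energy above the minimum at the reactant end of the path at ωB97M-V/def2-TZVP//B3LYP-D3(BJ)/def2-SVP in the gas phase came out 5.5 kcal/mol too low.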